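Look at what the forecaster had on the desk: the structures, the bonds that change, and what was asked. It had no number from the calculation, no energy, no distance, no bond order. You sit in the same seat for the next few minutes, so read the step as drawn: `N#Cc1ccc(C[CH2:4][C:6](=O)[CH:3]=[N+:2]=[N-:9])cc1>>N#Cc1ccc(C[CH2:4][CH:3]=[C:6]=O)cc1.[N:2]#[N:9]`.

What can you read off that line? On the left, C3 carries the diazo group through N2, with N9 at the far end, and C3 sits next to the carbonyl carbon C6. C4 is a methylene joined to C6. A second methylene joins C4 to the cyanophenyl ring. On the right, C4 is joined to C3, C3 is joined to C6 by a double bond, and C6 still carries its oxygen. N2 and N9 have left as a molecule of dinitrogen. Count the changes: C4-C6 breaks, C3-N2 breaks, C4-C3 forms. Alongside them, C6-C3 rises to a double bond and N2-N9 rises to a triple bond.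

As drawn, from left to right, this step is a Wolff rearrangement.

Now, how high should the climb be? The forecaster reasoned that a primary alkyl carbon would migrate less readily than a hydrogen or an aryl group. The forecaster judged that the barrier should sit in the upper part of the range for thermal loss of nitrogen from such a ketone. The forecaster assumed that the ring would stay out of it, with two methylene groups in between.

And what should the transition state look like? The forecaster expected C3-N2 to be well stretched and still present, since it thought nitrogen loss would run ahead of the shift. The forecaster expected C4-C3 to stay long, since C4 should have only begun to bridge and should keep its hold on C6. The forecaster concluded that advanced nitrogen loss with a partial migration would make the transition state central.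

Now open the calculation. Before any height, settle the terms: unless something else is named, an energy here is a free energy (harmonic, 1 atm) at B3LYP-D3(BJ)/def2-TZVP on geometries from B3LYP-D3(BJ)/def2-SVP in the gas phase, and a barrier is counted from the minimum at the reactant end of the path. How high is the pass, then? The calculation gives a barrier of 33.1 kcal/mol in free energy (harmonic, 1 atm) above the minimum at the reactant end of the path at B3LYP-D3(BJ)/def2-TZVP//B3LYP-D3(BJ)/def2-SVP in the gas phase. The blind forecast of 28.0 kcal/mol for the barrier in free energy (harmonic, 1 atm) above the minimum at the reactant end of the path at B3LYP-D3(BJ)/def2-TZVP//B3LYP-D3(BJ)/def2-SVP in the gas phase came out 5.1 kcal/mol too low. For the step as a whole, next comes a reaction energy of -33.3 kcal/mol in free energy (harmonic, 1 atm) between the minima at the two ends of the path at B3LYP-D3(BJ)/def2-TZVP//B3LYP-D3(BJ)/def2-SVP in the gas phase.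

What sort of point is the transition state? The optimised structure has a single imaginary frequency of 272i cm-1, and the path runs in one stage. Of the stretching of the three forming and breaking bonds in the imaginary mode, C3-N2 makes up 72%, while of the stretching of the three forming and breaking bonds in the imaginary mode, C4-C3 makes up 24%.

Go through the distances one at a time. Start with the bond to the departing nitrogen. There the path opens with a C3-N2 distance of 1.31 Å at the reactant end of the path and reaches a C3-N2 distance of 2.21 Å at the transition state. The forecast of 1.95 Å for C3-N2 came out 0.26 Å too short.

Now the new bond. Its goal is a C4-C3 distance of 1.52 Å at the product end of the path, and the optimised structure has a C4-C3 distance of 2.22 Å at the transition state. The forecast of 2.15 Å for C4-C3 came out 0.07 Å too short, which counts as a hit.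

And the bond that C4 is leaving? The path opens with a C4-C6 distance of 1.53 Å at the reactant end of the path and stands at a C4-C6 distance of 1.60 Å at the transition state.

Distances are one measure; how far has each bond come in electronic terms? Charges are IAO charges and bond orders are Wiberg bond orders in the IAO basis, at B3LYP-D3(BJ)/def2-SVP. The transition state carries a bond order of 0.20 for C3-N2 at the transition state, a bond order of 0.18 for C4-C3 and a bond order of 0.80 for C4-C6. The other two changing bonds show a bond order of 1.38 for C6-C3 and a bond order of 2.96 for N2-N9.

What of the charges? On N2 the calculation has a charge of 0.26 e on N2 at the reactant end of the path and then a charge of 0.05 e on N2 at the transition state. On C3 the pair is a charge of -0.29 e on C3 at the reactant end of the path and a charge of -0.22 e on C3 at the transition state.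

Now scale each bond against its own start and end. C3-N2 stands at 85% of its change in bond order. C4-C3 stands at 18% of its change in bond order, and C4-C6 stands at 18% of its change in bond order. On average the three forming and breaking bonds stand at 40% of their change in bond order. As to the look of the transition state, the blind forecast that the transition state would be central holds: the transition state is central.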